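Faced with `[CH2:7]=[NH+:6][CH2-:3].CC(=O)c1ccc([C:1]#[C:9]C)cc1>>CC(=O)c1ccc([C:1]2=[C:9](C)[CH2:7][NH:6][CH2:3]2)cc1`, the forecaster pictured a nucleophilic dipole with a high-lying filled orbital. As drawn, from left to right, this step is a 1,3-dipolar cycloaddition of an azomethine ylide to an alkyne. Partner A is `[CH2:7]=[NH+:6][CH2-:3]`, which bears C3, N6 and C7, and partner B is `C[C:9]#[C:1]c1ccc(C(C)=O)cc1`, which bears C1 and C9.

The drawing can be read directly. N6 bears the positive charge and stands between C3 and C7, while C3 bears the negative charge. C1 carries the aromatic ring with its para acetyl group, and C9 carries a methyl group. C7-C9 and C3-C1 form in the same step, and C7-N6 drops to a single bond. The product is a five-membered ring made of C1, C9, C7, N6 and C3, with a double bond between C1 and C9.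

The forecaster reasoned that the acetyl group would pull electron density out of the aromatic ring. It expected C1 to be a good place for developing negative charge. The forecaster concluded that the dipole should push electrons into the alkyne in the sense that builds charge at C1. The bond at C9 should then run ahead of the bond at C1, and C7-C9 should be the shorter of the two distances at the transition state. The forecaster assumed a small orbital gap between dipole and alkyne. It reasoned that such a gap would leave both forming bonds long, so the transition state should be early. A methyl group on C9 and an internal triple bond were thought to cost something. The forecaster judged that the acetylphenyl group would make up for that cost. The forecaster inferred a figure for the barrier from this balance, and it inferred a distance for each forming bond.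

Now to the calculation, beginning with the frontier orbitals of the separate partners. Partner A has the HOMO of partner A at -4.3 eV at B3LYP-D3(BJ)/def2-SVP and the LUMO of partner A at 0.1 eV at B3LYP-D3(BJ)/def2-SVP. Partner B has the HOMO of partner B at -6.5 eV at B3LYP-D3(BJ)/def2-SVP and the LUMO of partner B at -1.9 eV at B3LYP-D3(BJ)/def2-SVP. Pairing the filled orbital of one partner with the empty orbital of the other, the gap from the HOMO of partner B to the LUMO of partner A at B3LYP-D3(BJ)/def2-SVP, 6.6 eV, is larger than the gap from the HOMO of partner A to the LUMO of partner B at B3LYP-D3(BJ)/def2-SVP, 2.4 eV. Along the reaction coordinate, the path runs in one stage, and its saddle point has a single imaginary frequency of 254i cm-1. In the motion across that saddle point, C7-C9 makes up 74% of the stretching of the two forming bonds in the imaginary mode, and C3-C1 makes up 26% of the stretching of the two forming bonds in the imaginary mode.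

How high is that saddle point? Unless the sentence names something else, read every energy as electronic energy at ωB97M-V/def2-TZVP on geometries from B3LYP-D3(BJ)/def2-SVP in the gas phase and every barrier as measured from the complex of the two partners. For this step the calculation gives a 4.9 kcal/mol barrier above the complex of the two partners, in electronic energy at ωB97M-V/def2-TZVP//B3LYP-D3(BJ)/def2-SVP in the gas phase. The blind forecast of 11.0 kcal/mol for the barrier in electronic energy above the complex of the two partners at ωB97M-V/def2-TZVP//B3LYP-D3(BJ)/def2-SVP in the gas phase proved 6.1 kcal/mol too high. The path then runs on to the product, with a reaction energy that comes to -82.4 kcal/mol between the minima at the two ends of the path, in electronic energy at ωB97M-V/def2-TZVP//B3LYP-D3(BJ)/def2-SVP in the gas phase.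

The geometry of the saddle point comes next. The optimised structure has C7-C9 at 2.39 Å at the transition state. The forecast of 2.25 Å for C7-C9 proved 0.14 Å too short, which counts as a hit. At the other alkyne carbon, the same structure has C3-C1 at 2.65 Å. The forecast of 2.45 Å for C3-C1 proved 0.20 Å too short. The closed ring has C7-C9 at 1.52 Å at the product end of the path and C3-C1 at 1.53 Å.

The electronic side of the same structure needs a definition: the charges are IAO charges and the bond orders are of Wiberg's kind, in the IAO basis, at B3LYP-D3(BJ)/def2-SVP. The bonds present from the start carry a bond order of 1.32 for C7-N6 at the transition state, a bond order of 2.51 for C9-C1 and a bond order of 1.41 for N6-C3. Between the two partners, partner A has given up 0.19 e of charge at the transition state, and partner B has taken up 0.19 e of charge at the transition state. The ylide carbon C7 has a charge of -0.38 e on C7 at the reactant end of the path and a charge of -0.30 e on C7 at the transition state. Its counterpart C3 has a charge of -0.35 e on C3 at the reactant end of the path and a charge of -0.27 e on C3 at the transition state.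

How far have the new bonds come at the saddle point? The computed structure has a bond order of 0.23 for C7-C9 and a bond order of 0.14 for C3-C1. C7-C9 has covered 22% of the way to its product bond order, and C3-C1 has covered 13% of the way to its product bond order. On average the two forming bonds stand at 18% of their change in bond order, and the pair has a synchronicity of 0.76 at the transition state. The blind forecast that the transition state would be early holds: the saddle point is early.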